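A: Start with what is drawn. The reactant is `C/[CH:4]=[C:8](\C)[C:1](O)(O)[OH:2]`. C1 carries three hydroxyl groups, one of them O2, and is joined to C8. C8 bears a methyl group and is double bonded to C4, which has a methyl group and a hydrogen.

B: And the product?

A: It is `C[C:8](=[C:1](O)O)[CH:4](C)[OH:2]`. O2 now stands on C4 as an alcohol, while C1 keeps its other two hydroxyl groups. In the drawing C1-O2 breaks and C4-O2 forms. C4-C8 drops to a single bond and C1-C8 rises to a double bond.

B: So the reacting atoms C1, O2, C4 and C8 make a ring of four atoms at the saddle point. What would one say from the drawing alone?

A: A forecaster who saw only the structures reasoned that the hydroxyl group would travel intact with its electron pair. It reasoned that positive charge growing on C1 would be spread over the two remaining hydroxyl oxygens and over C8 and C4, though it was mistaken about C8, which as the middle carbon of the allyl unit takes none of that charge by resonance. The forecaster concluded that the departure of O2 from C1 should therefore run ahead of its closure onto C4.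

B: Without an intermediate?

A: The forecaster expected a single transition state and a path in one stage. It judged reactant and product to be of comparable stability, so the saddle point should sit midway. For the height it guessed a value of its own for a gas-phase hydroxyl shift.

B: Then let us walk the path. I need the conventions before any number.

A: For the energies, the level is B3LYP-D3(BJ)/def2-SVP in the gas phase and the energies are given in electronic energy, unless something else is named; a barrier is counted from the minimum at the reactant end of the path. For the bonds, by bond order is meant the Wiberg bond order in the IAO basis.

B: Where does O2 stand between its two carbons partway up the climb?

A: In the calculation, at 26% of the stretch of the path in which the bonds change the electronic energy at B3LYP-D3(BJ)/def2-SVP in the gas phase is 44.1 kcal/mol above the minimum at the reactant end of the path, with C4-O2 at 2.41 Å (bond order 0.07), C1-O2 at 1.82 Å (0.65).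

B: Now look at the same two distances at the top of the profile.

A: There, at 57% of that stretch the energy is 64.3 kcal/mol, with C4-O2 at 2.16 Å (bond order 0.33), C1-O2 at 2.21 Å (0.25).

B: Which of the two bonds to O2 goes sooner?

A: Concerning the sequence, the blind forecast that C1-O2 would change before C4-O2 along the path holds: along the path C4-O2 lags behind C1-O2.

B: Is there any pause between the two events?

A: The forecast that the path would run in one stage holds: along the path the bonds change in one stage.

B: How does the place of the saddle point come out?

A: On its position, the forecast that the transition state would be central holds: judged by how far the bond changes have come, the transition state is central.

B: That leaves the height.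

A: The path's own level yields a barrier in electronic energy above the minimum at the reactant end of the path at B3LYP-D3(BJ)/def2-SVP in the gas phase that comes to 64.3 kcal/mol. A single-point energy on the same geometries gives a barrier in electronic energy above the minimum at the reactant end of the path at ωB97M-V/def2-TZVP//B3LYP-D3(BJ)/def2-SVP in the gas phase that comes to 63.8 kcal/mol.

B: And set against the number from the drawing?

A: As to the height, the blind forecast of 38.0 kcal/mol for the barrier in electronic energy above the minimum at the reactant end of the path at B3LYP-D3(BJ)/def2-SVP in the gas phase lies 26.3 kcal/mol under the calculated value.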